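How high is the barrier when these two molecules join, and how much does that number depend on the level of theory?

Let's begin with the drawing: `c1csc([C:9]#[N+:6][O-:4])c1.c1csc([C:3]#[CH:5])c1>>c1csc(-[c:9]2[n:6][o:4][cH:5][c:3]2-c2cccs2)c1`. C9 carries a thiophene ring and is triply bonded to N6, which has a formal positive charge. N6 also holds O4, which has a formal negative charge. In the other molecule, C3 carries a second thiophene ring and is triply bonded to C5, which bears one hydrogen. Two bonds form, C9-C3 and O4-C5, and in the product C9, N6, O4, C5 and C3 make up one ring with a thiophene ring on each of C9 and C3. The step drawn here, read from left to right, is a 1,3-dipolar cycloaddition of a nitrile oxide to an alkyne.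

The calculation located the saddle point and the minima on both sides at B3LYP-D3(BJ)/def2-SVP in gas phase. At the saddle point the reacting atoms form a ring of five atoms. Every other level here is a single point on those geometries. So how high is the saddle point at the level of the optimisation, and what do the other levels make of it?

One convention comes in here: unless the sentence names something else, read every energy as electronic energy at B3LYP-D3(BJ)/def2-SVP in the gas phase and every barrier as measured from the separated molecules. The optimisation level itself yields a 9.8 kcal/mol barrier at B3LYP-D3(BJ)/def2-SVP in the gas phase, in electronic energy, above the separated molecules. Now the single points. The first of them comes to an 18.8 kcal/mol barrier at B3LYP/6-31G(d)//B3LYP-D3(BJ)/def2-SVP in the gas phase, in electronic energy, above the separated molecules. In the same basis set, the next level comes to a 7.8 kcal/mol barrier at B3LYP-D3(BJ)/6-31G(d)//B3LYP-D3(BJ)/def2-SVP in the gas phase, in electronic energy, above the separated molecules. A change of basis set brings a 12.4 kcal/mol barrier at B3LYP-D3(BJ)/def2-TZVP//B3LYP-D3(BJ)/def2-SVP in the gas phase, in electronic energy, above the separated molecules. Then comes a 14.0 kcal/mol barrier at M06-2X/6-31G(d)//B3LYP-D3(BJ)/def2-SVP in the gas phase, in electronic energy, above the separated molecules. The last level yields a 13.8 kcal/mol barrier at ωB97X-D/def2-SVP//B3LYP-D3(BJ)/def2-SVP in the gas phase, in electronic energy, above the separated molecules.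

What about the two ends of the path? The optimisation level yields a reaction energy of -77.6 kcal/mol at B3LYP-D3(BJ)/def2-SVP in the gas phase, in electronic energy, between the separate, relaxed molecules of the two sides. The two levels that share a basis set come to a reaction energy of -73.8 kcal/mol at B3LYP/6-31G(d)//B3LYP-D3(BJ)/def2-SVP in the gas phase, in electronic energy, between the separate, relaxed molecules of the two sides and a reaction energy of -82.1 kcal/mol at B3LYP-D3(BJ)/6-31G(d)//B3LYP-D3(BJ)/def2-SVP in the gas phase, in electronic energy, between the separate, relaxed molecules of the two sides. The change of basis set brings a reaction energy of -72.1 kcal/mol at B3LYP-D3(BJ)/def2-TZVP//B3LYP-D3(BJ)/def2-SVP in the gas phase, in electronic energy, between the separate, relaxed molecules of the two sides. The final pair comes to a reaction energy of -86.0 kcal/mol at M06-2X/6-31G(d)//B3LYP-D3(BJ)/def2-SVP in the gas phase, in electronic energy, between the separate, relaxed molecules of the two sides and a reaction energy of -84.8 kcal/mol at ωB97X-D/def2-SVP//B3LYP-D3(BJ)/def2-SVP in the gas phase, in electronic energy, between the separate, relaxed molecules of the two sides.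

How large is each shift in the barrier, then? Take the levels in the same order as before. For the first single point, set against B3LYP-D3(BJ)/def2-SVP, B3LYP/6-31G(d)//B3LYP-D3(BJ)/def2-SVP raises the barrier, counted from the separated molecules, by 9.0 kcal/mol; both barriers are in electronic energy in the gas phase. For the second, set against B3LYP-D3(BJ)/def2-SVP, B3LYP-D3(BJ)/6-31G(d)//B3LYP-D3(BJ)/def2-SVP lowers the barrier, counted from the separated molecules, by 2.0 kcal/mol; both barriers are in electronic energy in the gas phase. With the change of basis set, set against B3LYP-D3(BJ)/def2-SVP, B3LYP-D3(BJ)/def2-TZVP//B3LYP-D3(BJ)/def2-SVP raises the barrier, counted from the separated molecules, by 2.6 kcal/mol; both barriers are in electronic energy in the gas phase. For the next level, set against B3LYP-D3(BJ)/def2-SVP, M06-2X/6-31G(d)//B3LYP-D3(BJ)/def2-SVP raises the barrier, counted from the separated molecules, by 4.2 kcal/mol; both barriers are in electronic energy in the gas phase. And for the last, set against B3LYP-D3(BJ)/def2-SVP, ωB97X-D/def2-SVP//B3LYP-D3(BJ)/def2-SVP raises the barrier, counted from the separated molecules, by 4.0 kcal/mol; both barriers are in electronic energy in the gas phase. Outside that comparison, for steps of this kind the more reliable ωB97M-V/def2-TZVP puts the reaction energy about 10 kcal/mol lower than B3LYP-D3(BJ)/def2-TZVP does, which would make it about -82 kcal/mol for this step. ωB97M-V/def2-TZVP also gives this step a barrier of 13.6 kcal/mol, though it may overshoot there.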